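`CC/[CH:5]=[CH:6]/[CH:7]=[CH2:8].N#C/[CH:9]=[CH:2]\C#N`

Six carbon atoms, C5, C6, C7, C8, C9 and C2, make up the ring of reacting atoms at the saddle point, whose shape is endo. Four of them come from the diene `CC/[CH:5]=[CH:6]/[CH:7]=[CH2:8]`, which bears an ethyl group on C5 and ends in a methylene group at C8. The other two belong to the alkene `N#C/[CH:9]=[CH:2]\C#N`, where C9 and C2 each bear a cyano group on the same side of the double bond. Two bonds form, C8-C9 and C5-C2. Within the diene, C8-C7 drops to a single bond, C6-C5 drops to a single bond, and C7-C6 rises to a double bond. In the alkene, C9-C2 drops to a single bond. The product `CC[C@H]1C=CC[C@@H](C#N)[C@H]1C#N` is a cyclohexene that carries the ethyl group and the two cyano groups on three neighbouring ring carbons.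

The saddle point and the minima on both sides were optimised at B3LYP-D3(BJ)/def2-SVP in the gas phase; each other level enters as a single point on those geometries. How high is the barrier at the level of the geometries? What do the other two levels give for it, and by how much does each number differ from the first? One convention comes before any energy: unless something else is named, an energy here is an electronic energy at B3LYP-D3(BJ)/def2-SVP in the gas phase, and a barrier is counted from the separated molecules.

For this cycloaddition, the barrier in electronic energy above the separated molecules in the gas phase, always with the saddle point and the minima on both sides as optimised at B3LYP-D3(BJ)/def2-SVP, comes to 9.8 kcal/mol at B3LYP-D3(BJ)/def2-SVP, 12.6 kcal/mol at B3LYP-D3(BJ)/def2-TZVP and 7.9 kcal/mol at PBE0-D3(BJ)/def2-SVP.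

The reaction energies form a set of their own. At the level of the optimisation the calculation gives a -44.4 kcal/mol reaction energy in electronic energy between the separate, relaxed molecules of the two sides at B3LYP-D3(BJ)/def2-SVP in the gas phase. With the other basis set the result is a -38.0 kcal/mol reaction energy in electronic energy between the separate, relaxed molecules of the two sides at B3LYP-D3(BJ)/def2-TZVP//B3LYP-D3(BJ)/def2-SVP in the gas phase. The third level yields a -54.8 kcal/mol reaction energy in electronic energy between the separate, relaxed molecules of the two sides at PBE0-D3(BJ)/def2-SVP//B3LYP-D3(BJ)/def2-SVP in the gas phase.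

The shifts of the barrier against the geometry's own level come in the same order of levels. As computed, going from B3LYP-D3(BJ)/def2-SVP to B3LYP-D3(BJ)/def2-TZVP//B3LYP-D3(BJ)/def2-SVP, in electronic energy in the gas phase, raises the barrier, counted from the separated molecules, by 2.8 kcal/mol. For the remaining level, going from B3LYP-D3(BJ)/def2-SVP to PBE0-D3(BJ)/def2-SVP//B3LYP-D3(BJ)/def2-SVP, in electronic energy in the gas phase, lowers the barrier, counted from the separated molecules, by 1.9 kcal/mol. Outside that comparison, ωB97M-V/def2-TZVP, which benchmarks usually find more accurate, gives this step a barrier of 15.3 kcal/mol and a reaction energy of -49.1 kcal/mol on the same geometries.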